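Which groups sit on the reacting atoms in `C[C:3](=O)[O:1]/[CH:7]=[CH:5]\[CH:4]=[N:8]\c1ccc(Br)cc1>>C[C:3](=O)[N:8](c1ccc(Br)cc1)/[CH:4]=[CH:5]\[CH:7]=[O:1]`? O1 is an ester oxygen: it joins C7 to C3, the carbonyl carbon of an acetyl group, and C3 bears a methyl group and its own carbonyl oxygen. N8 is an imine nitrogen, double-bonded to C4 and bearing a phenyl ring with bromine para to the nitrogen.

What links these two atoms? A chain of three carbons, C7, C5 and C4, each bearing one hydrogen, runs from O1 to N8. C7 and C5 share a carbon-carbon double bond, drawn cis, with O1 and C4 on the same side; C5 and C4 share a single bond.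

The step drawn here, read from left to right, is a 1,5-shift of an acyl group from oxygen to nitrogen.

Which bonds change? N8-C3 forms and O1-C3 breaks. The bonds of the chain change as well: C5-C7 drops to a single bond, C4-C5 rises to a double bond, N8-C4 drops to a single bond and C7-O1 rises to a double bond.

What is new in the product, `C[C:3](=O)[N:8](/[CH:4]=[CH:5]\[CH:7]=[O:1])c1ccc(Br)cc1`? N8 is now an amide nitrogen, bearing C3, C4 and the bromophenyl ring, and C7 is an aldehyde carbon with O1 as its carbonyl oxygen.

Gas phase, electronic energies, barriers from the reactant at its lowest located minimum; the geometries come from B3LYP-D3(BJ)/def2-SVP.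

Between B3LYP-D3(BJ)/def2-SVP and B3LYP-D3(BJ)/def2-TZVP this step's barrier moves by +2.2 kcal/mol: from 13.3 kcal/mol to 15.5 kcal/mol.

The class's own record, 146 steps computed alike: a median move of +2.0 kcal/mol, eight of ten from +0.8 kcal/mol to +2.7 kcal/mol: this step lies inside that span.

For a next step computed alike expect the barrier at B3LYP-D3(BJ)/def2-TZVP within 1.2 kcal/mol of its barrier at B3LYP-D3(BJ)/def2-SVP plus the class's median: it held in eight of ten or more of these steps.

This step itself: 13.3 kcal/mol at B3LYP-D3(BJ)/def2-SVP against 15.5 kcal/mol at B3LYP-D3(BJ)/def2-TZVP, 2.2 kcal/mol apart; with the median added 15.3 kcal/mol, 0.2 kcal/mol apart: within the allowance.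

This step belongs to the 146 steps counted.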